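In `C[C:6]#[N:2].C[C:5](C)([O:3]O)[CH3:9]>>C[C:5](C)=[CH2:9].C/[C:6](=[N:2]/[H])[O:3]O` two bonds have to be made, H9-N2 and O3-C6, and two have to be broken, C9-H9 and C5-O3. Read across the arrow, H9 leaves C9 and ends up on N2. O3, still carrying its outer oxygen, leaves C5 and ends up on C6. C5-C9 rises to a double bond, which gives the alkene on the right. C6-N2 is drawn as a triple bond on the left and as a double bond on the right. O3 is bonded to C5, H9 is bonded to C9, and C5 is bonded to C9, so both of the atoms handed over come from one end of the hydroperoxide, and they land on the two atoms of the cyano group.

At the saddle point of this step the reacting atoms form a ring of six atoms. That saddle point and the minima on both sides were optimised at B3LYP-D3(BJ)/def2-SVP, in the gas phase, and the other levels are single points on those geometries. How high does this saddle point stand above the starting molecules? And how far does that number differ from one level to another?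

Barriers are counted from the separated molecules; unless something else is named they are given in electronic energy, in the gas phase, at B3LYP-D3(BJ)/def2-SVP. The reference number for this step is a barrier of 58.5 kcal/mol in electronic energy above the separated molecules at B3LYP-D3(BJ)/def2-SVP in the gas phase. The next level keeps the basis set of the geometry's own level, and with it the calculation arrives at a barrier of 65.2 kcal/mol in electronic energy above the separated molecules at B3LYP/def2-SVP//B3LYP-D3(BJ)/def2-SVP in the gas phase. The last level has another functional and another basis set. That level gives a barrier of 68.2 kcal/mol in electronic energy above the separated molecules at ωB97M-V/def2-TZVP//B3LYP-D3(BJ)/def2-SVP in the gas phase.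

Now the energy of the reaction itself, right side against left side. The reference value for the step is an 8.3 kcal/mol reaction energy in electronic energy between the separate, relaxed molecules of the two sides at B3LYP-D3(BJ)/def2-SVP in the gas phase. Beside it stands a 7.3 kcal/mol reaction energy in electronic energy between the separate, relaxed molecules of the two sides at B3LYP/def2-SVP//B3LYP-D3(BJ)/def2-SVP in the gas phase. The third value is an 11.0 kcal/mol reaction energy in electronic energy between the separate, relaxed molecules of the two sides at ωB97M-V/def2-TZVP//B3LYP-D3(BJ)/def2-SVP in the gas phase.

Back to the saddle point, with each barrier set against the reference number, in the same order of levels. In electronic energy in the gas phase, the change from B3LYP-D3(BJ)/def2-SVP to B3LYP/def2-SVP//B3LYP-D3(BJ)/def2-SVP raises the barrier, counted from the separated molecules, by 6.7 kcal/mol. In electronic energy in the gas phase, the change from B3LYP-D3(BJ)/def2-SVP to ωB97M-V/def2-TZVP//B3LYP-D3(BJ)/def2-SVP raises the barrier, counted from the separated molecules, by 9.7 kcal/mol.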